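`O=[C:9]=[CH:7]Cl.C1COC([CH:4]=[O:5])O1>>O=[C:9]1[C@@H:7](Cl)[C@H:4](C2OCCO2)[O:5]1`

`O=[C:9]=[CH:7]F.C1COC([CH:4]=[O:5])O1>>O=[C:9]1[C@@H:7](F)[C@H:4](C2OCCO2)[O:5]1`

The pair shown is made of two reactions of a single class: each time, from left to right as drawn, a [2+2] cycloaddition of a ketene with a carbonyl compound to a beta-lactone.

Both reactions have the same aldehyde on the left-hand side: C4 carries a hydrogen, is double-bonded to O5 and is attached to a carbon of a five-membered ring with two ring oxygens. Its partner on the left-hand side is a ketene each time, with C9 double-bonded to its own oxygen and to C7, and C7 carrying one hydrogen and one further group. On the right-hand side of each reaction stands a single molecule, a beta-lactone, whose four-membered ring is built from two carbons of the ketene and the carbon and oxygen of the aldehyde group. Two bonds form, in both members alike: C7-C4 and C9-O5. C7-C9 drops to a single bond, and C4-O5 drops to a single bond. The one group that is changed sits on C7: a chloro group in the chloro member, a fluoro group in the fluoro member. On the left-hand side it stands on the ketene carbon C7, with C9 as its neighbour. On the right-hand side it stands on the same atom, now a ring carbon joined to C9 and C4. Each time, the group sits directly on an atom whose bonds change.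

The structures of reactants and products were optimised once, at B3LYP-D3(BJ)/def2-SVP, and both levels use them; both reaction energies are defined alike: the difference between the separate, relaxed molecules of the two sides, with the left-hand side subtracted; a difference of 1.0 kcal/mol or less is too close to call; above that, the lower reaction energy is the more negative or less positive one; what is compared throughout is the electronic reaction energy in the gas phase.

The reaction energies at B3LYP-D3(BJ)/def2-SVP are -43.0 kcal/mol (the chloro member) and -50.1 kcal/mol (the fluoro member), so that the fluoro member lies 7.1 kcal/mol lower.

Taken at B3LYP-D3(BJ)/def2-TZVP, the reaction energy is -35.7 kcal/mol in the chloro member's case and -43.4 kcal/mol in the fluoro member's; the fluoro member's reaction energy is the lower of the two, by 7.7 kcal/mol.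

The difference, the fluoro member's reaction energy less the chloro member's, is what a formal exchange would cost or give: the fluoro member's reaction forwards together with the chloro member's backwards.

The shifts from B3LYP-D3(BJ)/def2-SVP to B3LYP-D3(BJ)/def2-TZVP are +7.3 kcal/mol (the chloro member) and +6.7 kcal/mol (the fluoro member); the difference reads -7.1 kcal/mol at B3LYP-D3(BJ)/def2-SVP and -7.7 kcal/mol at B3LYP-D3(BJ)/def2-TZVP and so changes by 0.6 kcal/mol.

In this class, where 461 pairs of 357 reactions are counted, a pair's difference changes by a median of 0.4 kcal/mol, against 6.2 kcal/mol for a reaction energy alone, both as sizes; in eight pairs out of ten the change is 1.1 kcal/mol or less; for the 393 pairs that can be ranked at B3LYP-D3(BJ)/def2-SVP, the ranking at B3LYP-D3(BJ)/def2-TZVP is the same in 382, reversed in none and too close to call in 11; this pair is one of the pairs counted for the class.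

Given a further pair from this class, the difference at B3LYP-D3(BJ)/def2-SVP is kept as the estimate at B3LYP-D3(BJ)/def2-TZVP, with 1.1 kcal/mol either way covering eight cases out of ten; the ranking is kept in 382 of 393 ranked pairs; single reaction energies are shifted at least twice as much, 6.2 kcal/mol against 0.4 kcal/mol in the median; what is measured is the change of level, not the error of either level.

Held against that rule, this pair's difference changes by 0.6 kcal/mol, within the rule's 1.1 kcal/mol; at B3LYP-D3(BJ)/def2-SVP as at B3LYP-D3(BJ)/def2-TZVP, the lower reaction energy belongs to the fluoro member.

How often such an estimate holds was counted on some computed cases of the class; for further cases it may hold less often.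

With the geometries unchanged, a better level, ωB97M-V/def2-TZVP, gives reaction energies of -42.7 kcal/mol for the chloro member and -50.4 kcal/mol for the fluoro member.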